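Bonds to make and break, labels on the atoms: `CC[N+:8](=[CH2:4])[O-:9].N#CC[N:3]=[CH2:5]>>CC[N:8]1[CH2:4][N:3](CC#N)[CH2:5][O:9]1`. The step drawn here, read from left to right, is a 1,3-dipolar cycloaddition of a nitrone to an imine. Two bonds form between the molecules: C4-N3 and O9-C5. No atom leaves its partner, but the left side has two double bonds to undo: C4-N8 drops to a single bond, and N3-C5 drops to a single bond. First molecule on the left, the nitrone: C4 is a methylene end, double-bonded to N8. N8 has the formal plus charge and an ethyl group, and its third neighbour is O9, with the formal minus charge. Second molecule, the imine: C5 is its methylene end, double-bonded to N3, and N3 has a cyanomethyl group. Right side: one neutral molecule, no formal charges left, with a five-membered ring running N8, C4, N3, C5, O9 and back to N8. Note for later: C4 now has two ring nitrogens as neighbours, N8 and N3, while C5 has a ring nitrogen and the ring oxygen, N3 and O9. Both carbons still have their two hydrogens. The ethyl group is on N8 and the cyanomethyl group on N3. Both levels are run on one set of geometries, from B3LYP-D3(BJ)/def2-SVP; by reaction energy is meant the difference between the separate, relaxed molecules of the two sides; all energies are electronic energies in the gas phase. For this step the calculation gives a reaction energy of -25.6 kcal/mol at B3LYP-D3(BJ)/def2-SVP and of -27.9 kcal/mol at ωB97M-V/def2-TZVP: the reaction energy shifts by -2.3 kcal/mol. Among the 73 steps counted for this class, the shift has a median of -2.9 kcal/mol, eight of ten from -5.4 kcal/mol to -1.5 kcal/mol; this step is among those counted and lies inside that span. As to a further step of the class, take 2.9 kcal/mol off the value at B3LYP-D3(BJ)/def2-SVP, and the result estimates that step's reaction energy at ωB97M-V/def2-TZVP, usually to within 2.5 kcal/mol, as far as that span reaches from the median; the margin tells how well the one level can stand in for the other in this class, not how accurate either is. Applied to this step, the rule turns -25.6 kcal/mol into -28.5 kcal/mol (less 2.9 kcal/mol); at ωB97M-V/def2-TZVP the calculation gives -27.9 kcal/mol, a gap of 0.6 kcal/mol, inside the margin.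

How often such an estimate holds was counted on some computed cases of the class; for further cases it may hold less often.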